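Bonds to make and break, by atom label, in this one: `Clc1ccc([C:9]#[N+:1][S-:8])cc1.C[C:2]#[C:7]C=O>>C[c:2]1[s:8][n:1][c:9](-c2ccc(Cl)cc2)[c:7]1C=O`.

The step drawn here, read from left to right, is a 1,3-dipolar cycloaddition of a nitrile sulfide to an alkyne.

One partner is the nitrile sulfide. C9 carries a triple bond to N1, N1 carries a single bond to S8, and the drawing puts a formal plus charge on N1 and a formal minus charge on S8. C9 also bears a phenyl ring with a chlorine para to the point of attachment. The other partner is the alkyne, with C2 and C7 joined by a triple bond. C2 bears a methyl group and C7 bears an aldehyde group.

The product is a single molecule holding every atom of both partners. Its new ring has five members: three carbons, one nitrogen and one sulfur, with the nitrogen and the sulfur adjacent.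

Two bonds form. C9-C7 is the new bond between the nitrile carbon and the alkyne carbon holding the aldehyde group. S8-C2 is the new bond between the terminal sulfur and the alkyne carbon holding the methyl group.

The triple bond between C9 and N1 is gone on the product side, and those two atoms stay neighbours in the ring. The triple bond between C2 and C7 is gone as well, and those two atoms also stay neighbours. The formal charges on N1 and S8 are gone too, with the product drawn neutral at every atom. N1 and S8 now carry nothing beyond their ring neighbours, while C9, C7 and C2 each carry one group.

The comparison is of electronic energies in the gas phase; the geometries come from B3LYP-D3(BJ)/def2-SVP and stay the same at both levels; by reaction energy is meant the difference between the separate, relaxed molecules of the two sides.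

This step's reaction energy is -81.1 kcal/mol at B3LYP-D3(BJ)/def2-SVP and -88.6 kcal/mol at ωB97M-V/def2-TZVP; the shift is -7.5 kcal/mol.

Among the 396 steps counted for this class, shifts run from -8.3 kcal/mol to -4.7 kcal/mol in eight cases of ten, with a median of -6.5 kcal/mol; among those counted, this step lies inside that span.

On a further step of the class, the reaction energy at ωB97M-V/def2-TZVP is estimated as the one at B3LYP-D3(BJ)/def2-SVP less 6.5 kcal/mol, with a margin of 1.8 kcal/mol, that span's farthest reach from its median; what the margin covers is the shift's spread among the counted steps, not the error of either level.

This step by the rule: -81.1 kcal/mol less 6.5 kcal/mol comes to -87.6 kcal/mol, where ωB97M-V/def2-TZVP gives -88.6 kcal/mol, a gap of 1.0 kcal/mol, inside the margin.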